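`C[Si](C)(C)Oc1cc[c:2](-[c:5]2[n:3][o:8][c:1](=O)[o:6]2)cc1`

In the reactant the benzene ring bears a trimethylsilyloxy group on one carbon and, on the opposite carbon C2, a five-membered ring joined through its carbon C5. Next to C5 stand N3 and O6. N3 is bonded to O8, and O8 and O6 are both bonded to C1, which also carries a carbonyl oxygen. Written out, the step is `C[Si](C)(C)Oc1cc[c:2](-[c:5]2[n:3][o:8][c:1](=O)[o:6]2)cc1>>C[Si](C)(C)Oc1cc[c:2]([N:3]=[C:5]=[O:6])cc1.O=[C:1]=[O:8]`.

As drawn, from left to right, this step is a loss of carbon dioxide from a dioxazolone to an isocyanate (the Lossen type).

Read off the drawing, C2-N3 forms, while C2-C5, N3-O8 and C1-O6 break.

What would one expect from these structures? The forecaster reasoned that N3-O8 was the weakest bond of the ring and would break to open the path. The forecaster expected C1-O6 to break in concert as carbon dioxide formed. The transition state should belong mainly to this ring opening, with the aryl group only starting to lean toward N3. The forecaster pictured the shift of C2 from C5 to N3 as coming behind the saddle point, so the path would run in two stages. C2-C5 should loosen before C2-N3 was properly made. The forecaster judged the transition state to be early, since one weak bond would stretch while the heavy atoms had yet to reorganise. The forecaster reasoned that rings of this kind would decompose on moderate heating, and it guessed its barrier from that.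

For the path that comes now, the level is B3LYP-D3(BJ)/def2-SVP in the gas phase and the energies are given in electronic energy, unless something else is named; a barrier is counted from the minimum at the reactant end of the path. The charges are IAO charges and the bond orders are of Wiberg's kind, in the IAO basis. The atoms to watch are C2, N3, O8 and O6: at 1% of the stretch of the path in which the bonds change the electronic energy at B3LYP-D3(BJ)/def2-SVP in the gas phase is 11.4 kcal/mol above the minimum at the reactant end of the path, with C2-N3 at 2.39 Å (bond order 0.02), C2-C5 at 1.50 Å (0.99), N3-O8 at 1.48 Å (0.94), C1-O6 at 1.47 Å (0.87).

Where does the transition state lie? The transition state lies at 32% of the stretch of the path in which the bonds change. How do the four bonds stand there? At 32% of the stretch of the path in which the bonds change the electronic energy at B3LYP-D3(BJ)/def2-SVP in the gas phase is 41.2 kcal/mol above the minimum at the reactant end of the path, with C2-N3 at 2.11 Å (bond order 0.21), C2-C5 at 1.52 Å (0.86), N3-O8 at 1.97 Å (0.33), C1-O6 at 1.98 Å (0.28).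

In the calculation the climb to that point amounts to a barrier of 41.2 kcal/mol in electronic energy above the minimum at the reactant end of the path at B3LYP-D3(BJ)/def2-SVP in the gas phase. Beside it stands a barrier of 44.7 kcal/mol in electronic energy above the minimum at the reactant end of the path at ωB97M-V/def2-TZVP//B3LYP-D3(BJ)/def2-SVP in the gas phase. On the height, the blind forecast of 31.0 kcal/mol for the barrier in electronic energy above the minimum at the reactant end of the path at B3LYP-D3(BJ)/def2-SVP in the gas phase came out 10.2 kcal/mol too low. As to its place on the path, the blind forecast that the transition state would be early does not hold: judged by how far the bond changes have come, the transition state is central.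

Do the bonds change together or one after the other? Along the path N3-O8 changes before C2-N3, and along the path C1-O6 changes before C2-C5. N3-O8 reaches half of its change at 25% of the stretch of the path in which the bonds change, and C2-N3 reaches half of its change at 54% of that stretch. The blind forecast that the path would run in two stages does not hold: along the path the bonds change in one stage. In the matter of C2-C5 and C2-N3, the forecast that C2-C5 would change before C2-N3 along the path has the numbers leaning against it: at the transition state they put C2-N3 ahead, though not by enough on every measure for a firm call.

The atoms to look at next are C2, N3 and C5: at 100% of the stretch of the path in which the bonds change the electronic energy at B3LYP-D3(BJ)/def2-SVP in the gas phase is 16.0 kcal/mol below the minimum at the reactant end of the path, with C2-N3 at 1.45 Å (bond order 0.92), C2-C5 at 2.06 Å (0.08), N3-O8 at 2.76 Å (0.00), C1-O6 at 2.56 Å (0.01).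

The point at 100% of that stretch is not the path's end: its energy stands 27.5 kcal/mol above the minimum at the product end of the path. The calculation gives a reaction energy in electronic energy between the minima at the two ends of the path at B3LYP-D3(BJ)/def2-SVP in the gas phase that comes to -43.5 kcal/mol.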